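A: Both paths start from `C=C(OC)OCC(=C)C(C)C` and arrive at `C=C(CCC(=O)OC)C(C)C`, by the same rearrangement: `CO[C:7](=[CH2:5])[O:8][CH2:6][C:2](C(C)C)=[CH2:1]>>CO[C:7]([CH2:5][CH2:1][C:2](C(C)C)=[CH2:6])=[O:8]`.

B: Walk me through the starting structure.

A: C7 carries the methoxy group and the methylene carbon C5. O8 links C7 to C6, and C2 carries the isopropyl group and the methylene carbon C1. Follow the chain from C5 through C7, O8, C6 and C2 to C1 and you count six atoms, with a methylene carbon at each end.

B: Which bonds change?

A: C5-C1 forms and O8-C6 breaks. C7-O8 rises to a double bond, and so does C6-C2. C5-C7 drops to a single bond, and so does C2-C1. The drawn product is a methyl ester with a methylene group on C2.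

B: Both paths share that whole list. Where is the fork?

A: In the shape of the transition state. The reacting atoms form a ring of six atoms on both paths, and the two paths go by the names chair and boat.

B: Then three questions stand open. How high is each barrier, which path has the lower one, and in what do the two transition states differ?

A: Geometry comes to hand quickest, and I propose we take the boat to begin with. Its optimised structure has lengths of 2.56 Å for C5-C1 and 1.90 Å for O8-C6 at the boat transition state.

B: And the chair?

A: That saddle point shows lengths of 2.47 Å for C5-C1 and 1.87 Å for O8-C6 at the chair transition state.

B: Now the energies. What is the common zero for the two barriers?

A: For all that comes, barriers are counted from the reactant at its lowest located minimum; unless something else is named they are given in electronic energy, in the gas phase, at ωB97M-V/def2-TZVP//B3LYP-D3(BJ)/def2-SVP. In the calculation, from the chair path to the boat path the barrier in electronic energy above the reactant at its lowest located minimum at ωB97M-V/def2-TZVP//B3LYP-D3(BJ)/def2-SVP in the gas phase goes up by 2.6 kcal/mol, from 26.0 kcal/mol to 28.6 kcal/mol.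

B: What verdict does that give?

A: The chair path is favoured over the boat path, of the paths computed.

B: And the energy between reactant and product on each path?

A: The reaction energy in electronic energy between the separate, relaxed molecules of the two sides at ωB97M-V/def2-TZVP//B3LYP-D3(BJ)/def2-SVP in the gas phase on the chair path, -35.9 kcal/mol, and that on the boat path, -35.9 kcal/mol, are about the same.

B: Let us turn to the two transition states, one question at a time. I want charges and the progress of each bond. What do those terms mean here?

A: By bond order is meant the Wiberg bond order in the IAO basis, by charge the IAO charge, at B3LYP-D3(BJ)/def2-SVP.

B: Good. Set the saddle points side by side, beginning with the breaking bond and the charges on the reacting atoms.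

A: The two paths are about the same in the O8-C6 distance, the charge on C5, the charge on O8, the charge on C6 and the charge on C1, all at the transition state.

B: That leaves the new bond. How do the two saddle points compare there?

A: C5-C1 at the boat transition state, 2.56 Å, is longer than that bond at the chair transition state, 2.47 Å.

B: Within each path, which of the two bonds has come further?

A: On the chair, O8-C6 is further along than C5-C1 at the chair transition state. The boat shows the same order: O8-C6 is further along than C5-C1 at the boat transition state.

B: And the place of the transition state along each path?

A: The transition state is early in both paths.

B: What do the barriers look like at the level used for the geometries?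

A: There, the barrier in electronic energy above the reactant at its lowest located minimum at B3LYP-D3(BJ)/def2-SVP in the gas phase on the boat path, 22.5 kcal/mol, is higher than that on the chair path, 21.1 kcal/mol.

B: Does the C5-C1 distance at the transition state go with the barrier here?

A: In this pair the lower barrier in electronic energy above the reactant at its lowest located minimum at ωB97M-V/def2-TZVP//B3LYP-D3(BJ)/def2-SVP in the gas phase goes with the shorter C5-C1 distance at the transition state.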